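Which bonds, named by their atom labels, have to be made and broken in `C[N-:5][N+:4]#[C:8]C(F)(F)F.C[C:6](c1ncco1)=[O:7]>>C[N:5]1[N:4]=[C:8](C(F)(F)F)[O:7][C@@:6]1(C)c1ncco1`?

The step drawn here, read from left to right, is a 1,3-dipolar cycloaddition of a nitrile imine to a carbonyl group.

C8-O7 forms and N5-C6 forms. C8-N4 drops from the triple bond drawn in the reactant to a double bond, and O7-C6 drops to a single bond. N5-N4 is drawn as a single bond on both sides of the arrow. No bond breaks outright as drawn: every pair of atoms joined in the reactants stays joined in the product.

The nitrile imine `C[N-:5][N+:4]#[C:8]C(F)(F)F` is an open chain of three heavy atoms, with N5 and C8 as its ends and N4 as its middle atom. N5 carries a methyl group and the formal negative charge. N4 carries the formal positive charge, with a single bond to N5 and a triple bond to C8. C8 carries the trifluoromethyl group and no hydrogen.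

The ketone `C[C:6](=[O:7])c1ncco1` has its carbonyl group at C6 and O7. C6 carries a methyl group and an oxazole ring, attached through the ring carbon that stands between the ring oxygen and the ring nitrogen. No bond of the oxazole ring, of the two methyl groups or of the trifluoromethyl group changes.

At the saddle point the reacting atoms N5, N4, C8, O7 and C6 form a ring of five atoms.

The product `C[N:5]1[N:4]=[C:8](C(F)(F)F)[O:7][C@@:6]1(C)c1ncco1` holds a new five-membered ring of two nitrogens, two carbons and one oxygen, with C8-N4 as its one double bond. C6 now bears O7, N5, a methyl group and the oxazole ring, and it is a stereocentre drawn in one configuration. The formal charges of N5 and N4 are gone.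

Counted from the separated molecules; in this class two molecules meet at the saddle point; all at B3LYP-D3(BJ)/def2-SVP, geometries and harmonic frequencies too, as ideal gases at 298.15 K and 1 atm each. A Gibbs free energy of activation adds to the electronic barrier the changes in zero-point energy, thermal enthalpy and, times minus the temperature, entropy. In electronic energy 3.5 kcal/mol, in free energy 17.9 kcal/mol: this reaction's correction comes to +14.4 kcal/mol. By itself the entropy term is +14.1 kcal/mol: two molecules that moved freely are one unit at the saddle point, and that motion is now vibration. 39 reactions of the class are counted: their median correction is +13.7 kcal/mol, and four of five run from +12.8 kcal/mol to +14.8 kcal/mol; here it lies inside that range. What to try on a further reaction of the class: add 13.7 kcal/mol, allow a margin of 1.1 kcal/mol; at least four cases in five stayed inside that. For this reaction the sum is 17.2 kcal/mol, the computed barrier 17.9 kcal/mol: a gap of 0.7 kcal/mol, inside the margin.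

How often such an estimate holds was counted on some computed cases of the class; for further cases it may hold less often.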